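We begin with the rings of molecule A, `CC(C)C[C@@H:3]([NH2:8])[C:4](=[O:6])[N:5]1[CH2:7]C[C@H]([CH2:1]1)n1[n:2]c(-c2ccc(Oc3ccccc3)cc2)c2c(N)ncnc21`: a pyrazole fused to an aminopyrimidine, with a phenyl ring on the pyrazole that holds a phenoxy group, and a pyrrolidine joined through a ring carbon to the pyrazole nitrogen beside N2. The pyrrolidine nitrogen, N5, is acylated: C4 bears O6 and leads to C3, which holds an isobutyl chain and an amino group with H8. Beside it we draw molecule B, `[CH2:13]1COC[CH2:11][N:12]1[C:9](=[O:10])[C@H:15]1[N:14](S(=O)(c2ccc(C)cc2)=O)[C@@H]2[C@@H](C(CCCC2)=O)C1`: a pyrrolidine fused along one edge to a cycloheptanone, its nitrogen N14 capped by a tolylsulfonyl group, and its C15 bonded to C9, the carbonyl carbon with O10, which is bonded in turn to N12 of a morpholine.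

Each shows a rotation about the bond from carbon to nitrogen of a tertiary amide. We keep our eyes on those two ring nitrogens. The energies and geometries stem from a neural network potential named OrbMol v2.

Alike at the moving part: a carbonyl carbon on a ring nitrogen, two ring methylene carbons flanking that nitrogen, and a saturated carbon on the far side of the carbonyl that carries a nitrogen. Different at the moving part: N5 sits in a pyrrolidine and N12 in a morpholine, whose oxygen lies opposite it; C3 belongs to an open chain with its amino group, and C15 belongs to a ring, with the sulfonylated N14 as neighbour.

Barriers count from the starting form, in gas-phase electronic energy. For the first drawing we find a saddle point 17.9 kcal/mol above the start for molecule A and a barrier of 14.4 kcal/mol for the way back of molecule A. One starting conformer of each molecule was followed. The second minimum of molecule A sits 3.5 kcal/mol above the first.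

C1 and C7 differ on the drawing: C1 is bonded to the pyrazole-bearing carbon, and C7 lies one step further away. The side of O6 of molecule A is held by C1 in the form it leaves and by C7 in the form it reaches. The dihedral angle O6-C4-N5-C7 of molecule A reads 61° in the transition structure, against about -165° in the form it leaves and about 10° in the form it reaches. At the saddle point both groups on N5 of molecule A lean toward O6, one on each face of the carbonyl plane.

Now the bonds. C4-N5 of molecule A moves from 1.36 Å through 1.44 Å at the saddle point to 1.36 Å. What does the nitrogen do on the way over? The sum of the three bond angles at N5 of molecule A moves from 354° through about 335° at the saddle to 358°. C4-O6 of molecule A is 1.22 Å in the form it leaves, 1.20 Å in the transition state and 1.22 Å in the form it reaches. The group joined through C3-C4 of molecule A turns as well. How does the amino hydrogen H8 stand toward the pyrazole nitrogen N2? The distance H8···N2 of molecule A is 3.7 Å in the form it leaves, 3.7 Å in the transition state and 2.3 Å in the form it reaches.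

On the second board we find a saddle point 12.6 kcal/mol above the start for molecule B and a barrier of 10.3 kcal/mol for the way back of molecule B. The second minimum of molecule B sits 2.3 kcal/mol above the first.

The morpholine halves read alike on the drawing, and only the rest of the molecule tells C11 from C13. C11 and C13 of molecule B trade places: C11 is on the side of O10 in the form it leaves, C13 in the form it reaches. The dihedral angle O10-C9-N12-C11 of molecule B is about -10° in the form it leaves, 47° in the transition state and about 165° in the form it reaches. At the transition state C11 and C13 of molecule B straddle the carbonyl plane and lean toward O10. In the form it leaves C9-N12 of molecule B is 1.36 Å, at the transition state 1.44 Å, in the form it reaches 1.36 Å. The sum of the three bond angles at N12 of molecule B moves from 358° through about 330° at the saddle point to 358°. At the transition state C9-O10 of molecule B comes to 1.20 Å; it is 1.21 Å in the form it leaves and 1.22 Å in the form it reaches. A turn about C15-C9 of molecule B comes with the motion: the dihedral angle N14-C15-C9-O10 of molecule B is about -10° in the form it leaves, -7° at the saddle and about -60° in the form it reaches.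

Each molecule has a single computed transition state here, and others may exist. We now stand back from the two paths. OrbMol v2 approximates ωB97M-V in def2-TZVPD. We set the two saddle points side by side. From molecule B to molecule A the barrier goes up by 5.3 kcal/mol. On the board the pyrrolidine stands across from the morpholine, and C3 across from C15. These are different molecules, so a gap in barrier need not come from the axis alone.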